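Start with the groups you can read off at the reacting atoms in this drawing: `O[CH:9]=[O:1].C=C[CH:6]([NH2:7])[CH3:3]>>[H]/[N:7]=[CH:6]/C=C.O[CH:9]([OH:1])[CH3:3]`. A carbon-carbon bond forms, a hydrogen-oxygen bond forms, a carbon-carbon bond breaks, a hydrogen-nitrogen bond breaks, a carbon-nitrogen single bond becomes a double bond and a carbon-oxygen double bond becomes a single bond: this step and the other members of its class, steps that start from two molecules, taken from a public data set and computed anew, share this pattern of bonds. Membership goes by the changing bonds and by which of them share an atom, not by what else the molecules bear; the largest member has 10 non-hydrogen atoms. What are the two molecules? One is formic acid, and its carbon C9 bears a hydrogen, a hydroxyl group and the carbonyl oxygen O1. The other is a primary amine: C6 bears a hydrogen, a vinyl group, the methyl carbon C3 and the amino nitrogen N7, and N7 bears two hydrogens, one of them H7. Which bonds change? C3-C6 breaks and C9-C3 forms, which hands the methyl carbon C3 from C6 to C9. H7-N7 breaks and O1-H7 forms, which hands H7 from N7 to O1. C6-N7 rises to a double bond, and C9-O1 drops to a single bond. What do the reacting atoms make at the saddle point? A ring of six atoms: C9, O1, H7, N7, C6 and C3. And what do you get? An imine, whose new double bond joins C6, now bearing a hydrogen and the vinyl group, to N7, now bearing one hydrogen. Beside it stands a diol, with C9 now bearing the methyl group, two hydroxyl groups and a hydrogen. Geometries from B3LYP-D3(BJ)/def2-SVP; on them electronic energies in the gas phase, barriers from the separated molecules. The barrier of this step: 76.0 kcal/mol at M06-2X/def2-TZVP; 78.0 kcal/mol at ωB97M-V/def2-TZVP; the move, +2.0 kcal/mol. Among the 98 steps of its class computed alike the median move is +1.6 kcal/mol; between +0.6 kcal/mol and +2.7 kcal/mol lie eight of ten: this step lies inside that span. Add the class's median to a barrier at M06-2X/def2-TZVP: in eight of ten or more of these steps the sum lay within 1.1 kcal/mol of the barrier at ωB97M-V/def2-TZVP; on a next step of the class allow for as much. Left as it stands, this step's 76.0 kcal/mol at M06-2X/def2-TZVP lies 2.0 kcal/mol from its barrier at ωB97M-V/def2-TZVP; once the median is added the distance is 0.4 kcal/mol (the sum: 77.6 kcal/mol): within the allowance. The 98 steps counted include this step.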